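Start with what the drawing gives you, the groups on and next to the reacting atoms: `[H]/N=C(/C)[NH:6][O:4][CH:7]=C>>[H]/N=C(/C)[N@@H+:6]([O-:4])[CH:7]=C`. A carbon-nitrogen bond forms and a carbon-oxygen bond breaks: this pattern the step shares with the other members of its class, steps that start from one molecule, all from two public data sets, all recomputed at one level. The class takes in which changing bonds share an atom and leaves out all else in a structure; in size the members go up to 10 non-hydrogen atoms.

What sits on N6 in the reactant? You find one hydrogen, O4, and a carbon that carries a methyl group and a double bond to an imine nitrogen with its own hydrogen. And on O4? It has two single bonds, one to N6 and one to C7. C7 is the inner carbon of a vinyl group: it bears one hydrogen and a double bond to a terminal methylene carbon. The reactant is one neutral open-chain molecule, with N6, O4 and C7 joined in a row. Which atom do the two changing bonds share? The answer is C7, where C7-O4 breaks and N6-C7 forms. What is new in the product? N6 now bears the vinyl group as a fourth substituent beside its hydrogen, O4 and the imine carbon, and it carries a formal positive charge. O4 is bonded to N6 alone and carries a formal negative charge. The four substituents on N6 all differ, and N6 is a stereocentre as drawn.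

The two barriers are taken from the minimum at the reactant end of the path; one level serves throughout, B3LYP-D3(BJ)/def2-SVP in the gas phase, for geometries and harmonic frequencies too; in this class one molecule passes through the saddle point. At absolute zero the vibrations still hold energy, the zero-point energy; its change up to the saddle point corrects the electronic barrier. This step's barrier: 58.1 kcal/mol in electronic energy, 56.7 kcal/mol with zero-point energy; the correction is -1.4 kcal/mol. -1.9 kcal/mol is the median correction over 111 of the class's steps, and -2.2 kcal/mol to -1.4 kcal/mol holds four in five of them; the step told here lies at the upper end of that range. A margin of 0.5 kcal/mol around the electronic barrier less 1.9 kcal/mol took in at least four in five of these steps: keep it for a further step. For this step the median correction gives 56.2 kcal/mol, the computed barrier 56.7 kcal/mol: a gap of 0.5 kcal/mol, inside the margin.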